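Which bonds change in the step `CC(=O)N(C)c1ccc[c:4]([N:5]=[N+:6]=[N-:8])[n:3]1>>CC(=O)N(C)c1ccc[c:4]2[n:5][n:6][n:8][n:3]12`, and how high is its barrier?

N3-N8 forms, C4-N5 rises to a double bond, N5-N6 drops to a single bond, and N6-N8, drawn as a double bond in the azide group, ends as a ring bond of the tetrazole. No bond is drawn as broken and no atom enters or leaves, so reactant and product are isomers. The reactant is a pyridine, a six-membered ring with one nitrogen, N3. C4, next to N3 in that ring, carries the azide group, a chain of three nitrogens. N5 is the nitrogen bonded to C4, N6 is the central one with a formal plus charge, and N8 is the terminal one with a formal minus charge. On the other side of N3 stands a ring carbon that bears an acetamide group with a methyl on its nitrogen. None of the bonds of that group is among those that change. Read along the connected atoms, the sequence runs N3, C4, N5, N6, N8, so N3 and N8 are the two ends of an open chain, and a bond between them closes a ring. N3 has two neighbours in the reactant, both in the pyridine ring, and three in the product. N8 has one neighbour in the reactant and two in the product. The product as drawn has a five-membered ring of one carbon and four nitrogens, fused to the six-membered ring, and it bears no formal charges. N3 and C4 are the two atoms shared by its rings. The step is thus a ring closure within one molecule. How high its saddle point stands is a question for the calculation.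

Energies are electronic, at B3LYP-D3(BJ)/def2-SVP; the barrier is counted from the minimum at the reactant end of the path; each number in a solvent rests on single points at the gas-phase geometries and is set against the gas phase; 0.5 kcal/mol or less counts as about the same. For this closure the calculation finds a barrier of 22.8 kcal/mol in the gas phase. Acetonitrile lowers the barrier by 2.0 kcal/mol in the conductor-like model and lowers it by 2.8 kcal/mol in SMD. Toluene lowers the barrier by 1.0 kcal/mol in the conductor-like model and lowers it by 1.5 kcal/mol in SMD. Of the two solvents in the conductor-like model, acetonitrile gives the lower barrier, by 1.0 kcal/mol. By charge is meant the IAO charge. The labelled atoms are the ring nitrogen N3, the ring carbon C4 and the azide nitrogens N5, N6 and N8; at them N3-N8 forms, C4-N5 rises to a double bond, N5-N6 drops to a single bond and N6-N8 ends as a ring bond of the tetrazole. At the transition state the labelled atoms bear 0.42 e less charge, signs aside, than at the reactant end of the path. Take 100 steps computed alike whose labelled atoms bear over 0.10 e less charge, signs aside, at the transition state: acetonitrile in the conductor-like model lowers the barrier in 31 of them, leaves it about the same in 36 and raises it in 33; this step is among the 31 with the lower barrier; in SMD acetonitrile lowers this step's barrier.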